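`C1[O:7][CH2:5][C@@H:1]2[CH2:8][C@H:6]12`

Notes on this one, for later. The reactant has a three-membered carbon ring fused to a five-membered ring that holds one oxygen. O7 is the ring oxygen. It sits between C5, a methylene carbon on C1, and a second methylene carbon attached to C6. C1 and C6 are the two fusion carbons, and C8 is the methylene corner of the three-membered ring, joined to both of them and carrying H8. The reaction as drawn: `C1[O:7][CH2:5][C@@H:1]2[CH2:8][C@H:6]12>>C([OH:7])/[CH:6]=[CH:8]\[CH:1]=[CH2:5]`. Reading across, O7-H8 forms, while C8-H8, C1-C6 and C5-O7 all break, so both rings open. C8-C6 rises to a double bond and so does C1-C5, which leaves an open chain with the hydroxymethyl group on C6.

The forecaster reasoned that C1-C6 was the weakest of the three breaking bonds. It reasoned, mistakenly, that C1 and C6 could both gain allylic-type stabilization as that bond lengthened; in the reactant both are flanked only by saturated carbons, so neither is allylic. It expected C1-C6 to stretch first, with C5-O7 close behind and the hydrogen moving from C8 to O7 last, once O7 had become electron rich. The forecaster concluded that this order would give a path in two stages, ring opening and then proton transfer. It assumed a reaction exothermic on balance, so the transition state should sit near the middle of the path. The barrier should be set by breaking a carbon-carbon and a carbon-oxygen bond with only partial compensation from the emerging pi bonds.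

Now the path. Conventions: barriers are counted from the minimum at the reactant end of the path; unless something else is named they are given in electronic energy, in the gas phase, at B3LYP-D3(BJ)/def2-SVP. One more note: by bond order is meant the Wiberg bond order in the IAO basis.

Start with O7-H8 and C5-O7: 2% into the stretch of the path in which the bonds change, the electronic energy at B3LYP-D3(BJ)/def2-SVP in the gas phase stands at 28.8 kcal/mol above the minimum at the reactant end of the path; O7-H8 is 1.96 Å long (bond order 0.03), C8-H8 is 1.09 Å long (0.92), C1-C6 is 1.54 Å long (0.92), C5-O7 is 1.77 Å long (0.85).

Where does the transition state lie? The transition state comes at 41% of the stretch of the path in which the bonds change. Turn to C1-C6 there: 41% into the stretch of the path in which the bonds change, the electronic energy at B3LYP-D3(BJ)/def2-SVP in the gas phase stands at 94.2 kcal/mol above the minimum at the reactant end of the path; O7-H8 is 1.03 Å long (bond order 0.68), C8-H8 is 1.96 Å long (0.17), C1-C6 is 1.60 Å long (0.75), C5-O7 is 2.07 Å long (0.35). The blind forecast that the transition state would be central does not hold: the four forming and breaking bonds have made 62% of their change in bond order at the transition state, on average: by that measure (under 40% early, over 60% late) it is late; where it lies on the way, in per cent of the stretch, is another measure.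

How high is this barrier? One answer is a barrier in electronic energy above the minimum at the reactant end of the path at ωB97M-V/def2-TZVP//B3LYP-D3(BJ)/def2-SVP in the gas phase that comes to 98.2 kcal/mol. The path's own answer is a barrier in electronic energy above the minimum at the reactant end of the path at B3LYP-D3(BJ)/def2-SVP in the gas phase that comes to 94.2 kcal/mol. The blind forecast of 52.0 kcal/mol for the barrier in electronic energy above the minimum at the reactant end of the path at B3LYP-D3(BJ)/def2-SVP in the gas phase lies 42.2 kcal/mol under the calculated value.

Do the bonds change together or one after the other? Along the path C8-H8 and O7-H8 change together. Then C5-O7 against the ring bond: along the path C5-O7 changes before C1-C6. And C1-C6 at the transition state? At the transition state, C5-O7 is further along than C1-C6. The forecast that C1-C6 would stretch before C5-O7 does not hold. On the sequence of the ring bond and C8-H8: the blind forecast that C1-C6 would change before C8-H8 along the path does not hold: along the path C8-H8 changes before C1-C6. The forecast that the path would run in two stages does not hold: the path runs in one stage.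

The point at 41% of the stretch of the path in which the bonds change is not the path's end: its energy stands 87.6 kcal/mol above the minimum at the product end of the path. The step has a reaction energy in electronic energy between the minima at the two ends of the path at B3LYP-D3(BJ)/def2-SVP in the gas phase that comes to 6.6 kcal/mol. The forecast of an exothermic reaction does not hold at this level.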